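Take the step as drawn: `Cl[Si:3]Cl.C1CCC([SiH3:1])C1>>Cl[SiH:3](Cl)[SiH2:1]C1CCCC1`. Si3 carries two chlorine atoms and no hydrogen. Si1 carries a cyclopentyl group, a five-membered ring of carbon, and three hydrogens, one of them H1. Which bonds must change? Si3-Si1 forms, Si3-H1 forms, and Si1-H1 breaks. In the product, Si3 holds two chlorine atoms, Si1 and the former H1, while Si1 keeps its ring and two hydrogens. The step drawn here, read from left to right, is an insertion of a silylene into the Si-H bond of a hydrosilane.

So how high is the barrier of this step? And which number do you quote, when one saddle point can carry several, all of them correct? You need a convention before you can answer: unless something else is named, barriers are counted from the complex of the two partners and given in electronic energy, in the gas phase, at ωB97M-V/def2-TZVP//B3LYP-D3(BJ)/def2-SVP.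

Start with the bare electronic energy, where the calculation has a barrier of 18.3 kcal/mol at ωB97M-V/def2-TZVP//B3LYP-D3(BJ)/def2-SVP in the gas phase, in electronic energy, above the complex of the two partners. Now bring in the zero-point energy, and you have a barrier of 18.0 kcal/mol at ωB97M-V/def2-TZVP//B3LYP-D3(BJ)/def2-SVP in the gas phase, in electronic energy with zero-point energy, above the complex of the two partners. The barrier, counted from the complex of the two partners, moves by 0.3 kcal/mol when electronic energy with zero-point energy takes the place of electronic energy at B3LYP-D3(BJ)/def2-SVP in the gas phase: the two values count as about the same.

Next comes enthalpy. For a barrier, that means the heat taken up at constant pressure in going from the starting minimum to the saddle point. Here you read a barrier of 17.1 kcal/mol at ωB97M-V/def2-TZVP//B3LYP-D3(BJ)/def2-SVP in the gas phase, in enthalpy, above the complex of the two partners. The barrier, counted from the complex of the two partners, falls by 1.2 kcal/mol when enthalpy takes the place of electronic energy at B3LYP-D3(BJ)/def2-SVP in the gas phase.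

And free energy? The calculation arrives at a barrier of 20.2 kcal/mol at ωB97M-V/def2-TZVP//B3LYP-D3(BJ)/def2-SVP in the gas phase, in free energy (harmonic, 1 atm), above the complex of the two partners. The barrier, counted from the complex of the two partners, rises by 1.9 kcal/mol when free energy (harmonic, 1 atm) takes the place of electronic energy at B3LYP-D3(BJ)/def2-SVP in the gas phase.

What about the low modes? Treated after Grimme, they give a barrier of 19.3 kcal/mol at ωB97M-V/def2-TZVP//B3LYP-D3(BJ)/def2-SVP in the gas phase, in free energy (low modes after Grimme, 1 atm), above the complex of the two partners. The barrier, counted from the complex of the two partners, moves by 1.0 kcal/mol when free energy (low modes after Grimme, 1 atm) takes the place of electronic energy at B3LYP-D3(BJ)/def2-SVP in the gas phase: the two values count as about the same.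

Last comes the standard state. The harmonic treatment now gives a barrier of 20.2 kcal/mol at ωB97M-V/def2-TZVP//B3LYP-D3(BJ)/def2-SVP in the gas phase, in free energy (harmonic, 1 M), above the complex of the two partners. With the low modes after Grimme, you read a barrier of 19.3 kcal/mol at ωB97M-V/def2-TZVP//B3LYP-D3(BJ)/def2-SVP in the gas phase, in free energy (low modes after Grimme, 1 M), above the complex of the two partners.

Where does the step lead? The calculation has a -28.6 kcal/mol reaction energy at B3LYP-D3(BJ)/def2-SVP in the gas phase, in electronic energy, between the minima at the two ends of the path. The step shows a -29.1 kcal/mol reaction energy at ωB97M-V/def2-TZVP//B3LYP-D3(BJ)/def2-SVP in the gas phase, in electronic energy, between the minima at the two ends of the path.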